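The question is what happens to the barrier and the transition state of a sulfoxide elimination when the trifluoromethyl group on a side arm is replaced by a cyano group.

Begin with the structures. The trifluoromethyl member is `CC[C:4](CC(F)(F)F)([CH2:6]C)[S@:7](C)=[O:2]>>CC/[C:4](CC(F)(F)F)=[CH:6]\C.C[S:7][OH:2]`, and the cyano member is `CC[C:4](CC#N)([CH2:6]C)[S@:7](C)=[O:2]>>CC/[C:4](CC#N)=[CH:6]\C.C[S:7][OH:2]`. In each reactant C4 carries four substituents: the sulfur S7, the arm with the varied group, an ethyl group, and C6, the methylene of a second ethyl group. S7 bears a methyl group and O2, and C6 bears H6 and a methyl group. The varied group stands on the methylene attached to C4, so it lies one carbon away from C4 and on no atom that gains or loses a bond. As drawn, H6-C6 breaks, H6-O2 forms, C4-S7 breaks, S7-O2 drops to a single bond, and C6-C4 rises to a double bond. The products are an alkene and the sulfenic acid `CSO`.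

The forecaster reasoned that C4 would develop a partial positive charge at the transition state. It reasoned that anything pulling electron density away from C4 would raise the barrier. It judged that both groups would withdraw electrons through the methylene. The forecaster thought that the cyano group would pull harder than the trifluoromethyl group. The forecaster concluded that the trifluoromethyl member should have the lower barrier, and it judged that the two barriers would lie close together.

Here the level is ωB97M-V/def2-TZVP//B3LYP-D3(BJ)/def2-SVP in the gas phase, energies are told in electronic energy and a barrier is measured from the reactant at its lowest located minimum, save where something else is named. On the direction of the effect, the blind forecast that the trifluoromethyl member would have the lower barrier holds: the barrier in electronic energy above the reactant at its lowest located minimum at ωB97M-V/def2-TZVP//B3LYP-D3(BJ)/def2-SVP in the gas phase for the trifluoromethyl member, 32.2 kcal/mol, is lower than that for the cyano member, 34.1 kcal/mol. The blind forecast of 1.5 kcal/mol for the gap by which the trifluoromethyl member would lie below the other, both barriers taken in electronic energy above the reactant at its lowest located minimum at ωB97M-V/def2-TZVP//B3LYP-D3(BJ)/def2-SVP in the gas phase, came out 0.4 kcal/mol too small, which counts as a hit. From one member to the other, the barrier in electronic energy above the reactant at its lowest located minimum at ωB97M-V/def2-TZVP//B3LYP-D3(BJ)/def2-SVP in the gas phase of the cyano member lies 1.9 kcal/mol above that of the trifluoromethyl member.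

Now the two transition states, bond by bond. Bond orders are Wiberg bond orders in the IAO basis and charges are IAO charges, at B3LYP-D3(BJ)/def2-SVP. The changed group stands one carbon from C4. The next bonds to ask about are C4-S7, at that carbon, and then the two bonds to H6. On these bonds and on the reacting atoms, the two members are about the same in the share of its change in bond order that H6-O2 has made, the share of its change in bond order that H6-C6 has made, the share of its change in bond order that C4-S7 has made, the charge on H6, the charge on C6, the charge on C4, the charge on S7 and the charge on O2, all at the transition state. For the transfer of H6, at the transition state of the trifluoromethyl member, H6-C6 and H6-O2 are about equally far along, and H6-C6 and H6-O2 are about equally far along at the transition state of the cyano member. On the position along the path, the transition state is central in both members.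

Where the step ends, the reaction energy in electronic energy between the separate, relaxed molecules of the two sides at ωB97M-V/def2-TZVP//B3LYP-D3(BJ)/def2-SVP in the gas phase for the cyano member, 14.8 kcal/mol, is higher than that for the trifluoromethyl member, 13.1 kcal/mol.

Two further barriers complete the answer. The trifluoromethyl member shows a 21.0 kcal/mol barrier in electronic energy above the reactant at its lowest located minimum at B3LYP-D3(BJ)/def2-SVP in the gas phase for the trifluoromethyl member. The cyano member shows a 22.0 kcal/mol barrier in electronic energy above the reactant at its lowest located minimum at B3LYP-D3(BJ)/def2-SVP in the gas phase for the cyano member.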